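`COC[C:7]#[N+:9][N-:5][C:6](C)=[O:3]`

Which bonds have to be made and broken among C7, N9, N5, C6 and O3 in `COC[C:7]#[N+:9][N-:5][C:6](C)=[O:3]>>COC[c:7]1[n:9][n:5][c:6](C)[o:3]1`?

The step drawn here, read from left to right, is a ring closure of an N-acyl nitrile imine to a 1,3,4-oxadiazole.

What does the reactant hold? It is one open chain with five reacting atoms in a row: C7, N9, N5, C6, O3. C7 is joined to N9 by a triple bond, and N9 to N5 by a single bond. N5 is joined to C6 by a single bond, and C6 to O3 by a double bond. N9 carries a formal positive charge and N5 a formal negative charge. Each of these two nitrogens has two neighbours.

What sits on the two carbons beyond the chain? C6 bears a methyl group, which with O3 makes up an acetyl group on N5. C7 bears a methoxymethyl group: a methylene carbon on C7, then an ether oxygen, then a methyl group. That ether oxygen is a separate atom from O3, and its bonds stay as drawn.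

Which bond is made? C7-O3 forms, joining the two ends of the chain. It is the one bond that forms, and none breaks. The bond between the two nitrogens is drawn single on both sides.

What is new in the product? A five-membered ring closes through C7, N9, N5, C6 and O3, and the formal charges are gone. Written with localised double bonds, C6-O3 drops to a single bond, N5-C6 rises to a double bond, and C7-N9 is a double bond in place of the triple bond. O3 now bears two ring carbons.

Geometries from B3LYP-D3(BJ)/def2-SVP; on them electronic energies in the gas phase, barriers from the reactant at its lowest located minimum.

-2.8 kcal/mol: by so much this step's barrier moves from B3LYP-D3(BJ)/def2-SVP, 6.7 kcal/mol, to ωB97M-V/def2-TZVP, 3.9 kcal/mol.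

Of its class 97 steps are computed alike: for them that move has a median of -1.6 kcal/mol, and eight of ten lie between -2.3 kcal/mol and -1.4 kcal/mol: this step lies under the lower end of that span.

A next step of this class computed alike: its barrier at B3LYP-D3(BJ)/def2-SVP plus the class's median, give or take 0.7 kcal/mol, is what to expect at ωB97M-V/def2-TZVP: it held in eight of ten or more of these steps.

On this step itself 6.7 kcal/mol with the median added gives 5.1 kcal/mol, 1.2 kcal/mol from the 3.9 kcal/mol at ωB97M-V/def2-TZVP: outside that allowance; taken as it is, the barrier at B3LYP-D3(BJ)/def2-SVP misses that at ωB97M-V/def2-TZVP by 2.8 kcal/mol; this step is one of the 97 steps counted.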